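Two drawings to read, and I take them atom by atom. The first reaction is `C/[CH:2]=[CH:11]/N.[H]/N=[C:8](/C)[NH2:1]>>[H]/N=[C:8](/C)[C@H:2](C)[CH:11](N)[NH2:1]`. The second reaction is `CC(O)(O)[N:12]=[C:7]=O.C=[CH:10]C>>C=[C:10](C)[C:7](=O)[NH:12]C(C)(O)O`.

I start with the named atoms of the first reaction. C2 is an alkene carbon in a chain of three carbons. It carries a methyl group and one hydrogen. C11 is the other alkene carbon of that chain. It carries an amino group and one hydrogen. C8 is the central carbon of an amidine. It carries a methyl group, a double bond to a nitrogen with its own hydrogen, and a single bond to N1. N1 is the amino nitrogen of that amidine, bonded to C8 and to two hydrogens.

Now the named atoms of the second reaction. N12 is the nitrogen of an isocyanate group. It has a double bond to C7 and a single bond to a carbon that carries a methyl group and two hydroxyl groups. C7 is the central carbon of the isocyanate group, with a double bond to N12 and a double bond to oxygen. C10 is the middle carbon of propene. It carries a methyl group, a double bond to the methylene end, and H10. H10 is the hydrogen on that middle carbon.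

Next, what changes in the first reaction. C8-C2 forms. N1-C11 forms. C8-N1 breaks. C11-C2 drops to a single bond. I read it plainly: N1 leaves C8 and lands on C11, and C8 lands on C2. At the end C11 is a saturated carbon with two amino groups and one hydrogen. C2 is a saturated carbon bearing a methyl group, a hydrogen, C8 and C11, and the drawing gives it a defined configuration. C8 keeps its methyl group and its double bond to nitrogen. The amidine is gone, and a chain runs from C8 through C2 to C11. At the saddle point the reacting atoms form a ring of four atoms: C8, C2, C11 and N1. I fix that and move on.

Now the changes in the second reaction. C7-C10 forms. N12-H10 forms. C10-H10 breaks. N12-C7 drops to a single bond. H10 goes from carbon to nitrogen, and C10 takes a place on C7. At the end C7 is an amide carbon, with its double bond to oxygen kept. N12 bears the former H10, C7 and the carbon with the methyl and hydroxyl groups. C10 keeps its methyl group and its double bond to the methylene end. At the saddle point the reacting atoms form a ring of four atoms: C7, C10, H10 and N12.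

I lay the two side by side. Each reaction makes a new carbon-carbon bond and a new bond to nitrogen. Each takes a double bond down to a single bond. The places differ. In the first reaction that double bond lies between carbons, and the alkene is gone at the end. In the second reaction it lies between carbon and nitrogen, and the alkene is still there at the end. In the first reaction a nitrogen changes its carbon partner. In the second reaction a hydrogen moves from carbon to nitrogen. Oxygen appears in the second drawing and nowhere in the first.

Read off both drawings, in the second reaction a hydrogen is among the atoms whose bonds form or break, in the first reaction none is; both start from two molecules and end as one; the two are paired because their electronic barriers lie within 5.0 kcal/mol, their heavy atoms within three, they share no molecule and are not of one class.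

I go through the hydrogens as drawn. In the first reaction they sit on the methyl groups, on the amino nitrogens, on the doubly bonded nitrogen of the amidine, and on C2 and C11. None of them carries a label. In the second reaction they sit on the methyl groups, on the hydroxyl oxygens and along the propene chain, H10 among them. The hydroxyl groups stand unchanged from start to end.

Each barrier is counted from the separated molecules; all stand at ωB97M-V/def2-TZVP on geometries from B3LYP-D3(BJ)/def2-SVP in the gas phase. Temperature 298.15 K; zero-point and thermal terms from a frequency calculation at B3LYP-D3(BJ)/def2-SVP.

The barrier of the first reaction, kind by kind, in kcal/mol: 55.7 (electronic energy), 57.1 (with zero-point energy), 55.8 (enthalpy), 70.5 (free energy, harmonic, 1 atm), 68.7 (free energy, low modes after Grimme, 1 M).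

The barrier of the second reaction, kind by kind, in kcal/mol: 58.3 (electronic energy), 57.0 (with zero-point energy), 56.3 (enthalpy), 69.5 (free energy, harmonic, 1 atm), 68.0 (free energy, low modes after Grimme, 1 M).

Moving the standard state from 1 atm to 1 M lowers both free-energy barriers by 1.9 kcal/mol at 298.15 K (RT ln 24.46): in each reaction two molecules become one saddle point. The low modes' treatment after Grimme moves the first reaction's barrier by about +0.1 and the second's by about +0.3 kcal/mol in the last step, apart from the standard state.

The second reaction's barrier is the higher by 2.6 kcal/mol in electronic energy; in free energy (low modes after Grimme, 1 M) no more than 1.0 kcal/mol lies between the two. Step by step, the first reaction's barrier less the second's changes by +2.7 with zero-point energy, by -0.6 on the way to enthalpy, by +1.5 on the way to free energy and by -0.3 kcal/mol in the last step: together +3.3 kcal/mol, from -2.6 kcal/mol in electronic energy to +0.7 kcal/mol in free energy (low modes after Grimme, 1 M); a plus raises the first reaction's barrier against the second's. No other step moves the gap as far as zero-point energy does; in 57 of every 100 pairs of this kind (a hydrogen at the changing bonds in one reaction alone; both from two molecules to one) chosen as this one is, computed alike, in which one step leads at all, the same step leads; what zero-point energy gives, the step to enthalpy takes back in part. Adding zero-point energy moves the second reaction's barrier by -1.3 and the first reaction's by +1.4 kcal/mol: the second reaction's step is the lower.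

In the second reaction C10-H10 sits on the middle carbon of the propene chain, beside the methyl group and the double bond to the methylene end.

The drawings show thirteen bonds to hydrogen at the start of the first reaction and eleven at the start of the second. Above 2,500 cm-1 the first reaction has thirteen modes in the two separate molecules and thirteen at the saddle point, the second eleven and ten; in both the first count equals the number of bonds to hydrogen atoms; C10-H10, the one bond to hydrogen that breaks in the second reaction, stands beside one such mode that is missing at its saddle point; the first reaction has no bond to hydrogen that breaks and keeps every such mode. Of the two zero-point steps the modes above 2,500 cm-1 give -0.5 in the first reaction and -4.4 kcal/mol in the second, the lower in the second reaction; all other modes together give +1.9 in the first and +3.1 kcal/mol in the second. In this pair, as in 67 of 100 of its kind, the lower zero-point step is that of the reaction with a hydrogen among the atoms whose bonds form or break; here every pair of the kind is counted, whichever step leads, and only the two zero-point steps are compared. In the second reaction one stretch of a bond to hydrogen, a mode above 2,500 cm-1, is there in the two separate molecules and not at the saddle point: that of the bond that breaks; its zero-point energy comes off the barrier; of the gap of 3.9 kcal/mol that the modes above 2,500 cm-1 put between the two zero-point steps, all other modes together close 1.2 kcal/mol again.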